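`O=CCO[CH:4]=[O:6]`

A: Two bonds carry the step. C4-H4 breaks, and O6-H4 forms. The hydrogen of the formyl group leaves its carbon and ends on the neighbouring oxygen.
B: Show me both ends of the path.
A: The reactant is `O=CCO[CH:4]=[O:6]`, the product `O=CC[O+]=[C-:4][OH:6]`. The whole step is `O=CCO[CH:4]=[O:6]>>O=CC[O+]=[C-:4][OH:6]`.
B: As drawn, C4 in the product has no hydrogen and bears a formal negative charge, and the ester oxygen next to it bears the positive one. The aldehyde end of the chain is drawn the same on both sides.
A: Yes, it takes no part. At the saddle point the reacting atoms H4, C4 and O6 form a ring of three atoms.
B: Where do the structures come from?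
A: The saddle point and the minima on both sides were optimised at B3LYP-D3(BJ)/def2-SVP in the gas phase. Every other level is a single point on those structures.
B: Then two things are open. How high is the barrier at the geometry's own level? And what does each of the other levels make of it?
A: The convention comes before any energy: what follows is electronic energy at B3LYP-D3(BJ)/def2-SVP in the gas phase wherever nothing else is named, with each barrier counted from the minimum at the reactant end of the path.
B: Good. Now the barrier, one level after another.
A: For the hydrogen shift from C4 to O6, keeping the structures of the saddle point and of the minima on both sides as B3LYP-D3(BJ)/def2-SVP gave them, the barrier in electronic energy above the minimum at the reactant end of the path in the gas phase is 81.2 kcal/mol at B3LYP-D3(BJ)/def2-SVP, 81.1 kcal/mol at B3LYP/def2-SVP, 80.4 kcal/mol at M06-2X/def2-TZVP and 78.9 kcal/mol at ωB97M-V/def2-TZVP.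
B: And the other end of the path, at the geometry's own level?
A: The product minimum stands at a reaction energy in electronic energy between the minima at the two ends of the path at B3LYP-D3(BJ)/def2-SVP in the gas phase that comes to 47.2 kcal/mol.
B: With the other three levels?
A: The calculation finds a reaction energy in electronic energy between the minima at the two ends of the path at B3LYP/def2-SVP//B3LYP-D3(BJ)/def2-SVP in the gas phase that comes to 47.1 kcal/mol. Next is a reaction energy in electronic energy between the minima at the two ends of the path at M06-2X/def2-TZVP//B3LYP-D3(BJ)/def2-SVP in the gas phase that comes to 43.9 kcal/mol. The fourth value is a reaction energy in electronic energy between the minima at the two ends of the path at ωB97M-V/def2-TZVP//B3LYP-D3(BJ)/def2-SVP in the gas phase that comes to 43.2 kcal/mol.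
B: Back to the barrier. What are the shifts against the geometry's own level, in the same order of levels?
A: Set against B3LYP-D3(BJ)/def2-SVP, B3LYP/def2-SVP//B3LYP-D3(BJ)/def2-SVP moves the barrier, counted from the minimum at the reactant end of the path, by 0.2 kcal/mol, which counts as about the same, both in electronic energy in the gas phase.
B: The next level?
A: Set against B3LYP-D3(BJ)/def2-SVP, M06-2X/def2-TZVP//B3LYP-D3(BJ)/def2-SVP moves the barrier, counted from the minimum at the reactant end of the path, by 0.8 kcal/mol, which counts as about the same, both in electronic energy in the gas phase.
B: And the remaining one?
A: Set against B3LYP-D3(BJ)/def2-SVP, ωB97M-V/def2-TZVP//B3LYP-D3(BJ)/def2-SVP lowers the barrier, counted from the minimum at the reactant end of the path, by 2.4 kcal/mol, both in electronic energy in the gas phase.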